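Let us begin with what the forecaster has in front of it: the structures and the bonds that change, and no number of the calculation. We put the same drawing on the board: `[CH2:8]([C@@H:9]([O:7][C:5](=[O:1])C)CNC1CCCCC1)N1C(c2ccccc2C1=O)=O>>[C:5]([OH:1])(=[O:7])C.c1c2c(ccc1)C(N(C2=O)/[CH:8]=[CH:9]/CNC1CCCCC1)=O`. The drawing shows a loss of acetic acid from an acetate. Reading the labels, we see that C5 carries O1 as its carbonyl oxygen and that O7 joins C5 to C9. H8 sits on C8, the carbon that bears the imide nitrogen. In the drawing O1-H8 forms, O7-C9 and C8-H8 break, C5-O1 turns into a single bond, and C5-O7 and C9-C8 rise to double bonds.

The forecaster pictured one concerted cyclic step. It reasoned that no base or acid would help. The forecaster expected the bond from O7 to C9 to stretch well ahead of the hydrogen transfer. It expected some cationic character at C9 and a partial negative charge on the acetate. The forecaster judged that the secondary centre at C9 would help somewhat. It thought that the aminomethyl arm and the imide-bearing carbon would resist positive charge at C9. It argued that the imide nitrogen on C8 would make H8 more acidic and that the forming alkene would gain some conjugation with that nitrogen. The forecaster concluded that these effects would roughly cancel, with perhaps a slight net lowering. It expected a free energy barrier close to that of a secondary acetate. It reasoned that loss of a hydrogen next to the imide should push the proton transfer further than usual. It expected H8 to stand slightly nearer O1 because of its acidity.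

Now we turn to the calculation. For all that comes, barriers count from the minimum on the reactant side, in gas-phase free energy (low modes treated after Grimme, at 298 K and 1 atm). Geometries and energies were computed with OrbMol v2, which is a neural network potential. The potential was built to copy ωB97M-V in def2-TZVPD. The electronic energies were corrected by a small network taught on related steps at the potential's target DFT level. How high is the step? We find a 43.7 kcal/mol barrier. The blind forecast of 44.0 kcal/mol for the barrier proved 0.3 kcal/mol too high. The step as a whole comes with an energy change of 2.8 kcal/mol from one end of the path to the other, where the products remain together as one complex. The barrier is that of a single initial conformer.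

Now the bonds, and here the Wiberg bond orders stem from GFN2-xTB. At the transition state we count a C5-O1 bond order of 1.39 at the transition state, a C5-O7 bond order of 1.48 and a C9-C8 bond order of 1.35. What about the bond to C9? The reactant has O7-C9 at 1.45 Å at the start of the path. The saddle point shows an O7-C9 bond order of 0.34 at the saddle with O7-C9 at 2.01 Å in the transition structure. The forecast of 2.10 Å for O7-C9 was 0.09 Å too long. Turning to the hydrogen, we see C8-H8 measuring 1.09 Å at the reactant end. The saddle point has a C8-H8 bond order of 0.44 at the saddle with a C8-H8 separation of 1.33 Å at the saddle point. On the oxygen side, the product has O1-H8 at 1.00 Å in the path's last minimum. The saddle point has an O1-H8 bond order of 0.38 at the saddle with O1-H8 of length 1.29 Å at the saddle point. The forecast of 1.25 Å for O1-H8 ended up 0.04 Å too short. A hydrogen bond that is not drawn joins the former H8 to a nitrogen at the end. The drawing leaves out a hydrogen bond from a hydrogen on nitrogen to O1, present at the start. Thermal terms were taken from the uncorrected potential.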